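At the reactant end of the path nothing has happened yet, and every bond stands as drawn. On one side is an aryl azide, `Fc1ccc([N:2]=[N+:6]=[N-:8])cc1`, with its chain of three nitrogens, N2, N6 and N8, attached through N2 to a benzene ring that carries fluorine at the para position. On the other side is `O=[N+]([O-])[CH:9]=[CH2:5]`, a two-carbon alkene with a nitro group on C9 and a plain methylene end at C5. As a synthetic chemist, the first thing I do is write the whole step out: `Fc1ccc([N:2]=[N+:6]=[N-:8])cc1.O=[N+]([O-])[CH:9]=[CH2:5]>>O=[N+]([O-])[C@@H:9]1[N:8]=[N:6][N:2](c2ccc(F)cc2)[CH2:5]1`. As drawn, from left to right, this step is a 1,3-dipolar cycloaddition of an azide to an alkene.

Now read the drawing atom by atom. N2, the nitrogen carrying the aryl ring, ends up bonded to C5, the methylene carbon. N8, the terminal nitrogen of the azide chain, ends up bonded to C9, the carbon carrying the nitro group. So two bonds form, N2-C5 and N8-C9, and no bond is drawn as breaking. C5-C9, the alkene double bond, drops to a single bond, and so does the N2-N6 double bond of the azide. The product, `O=[N+]([O-])[C@H]1CN(c2ccc(F)cc2)N=N1`, has a five-membered ring made of three nitrogens and two carbons. The nitro group stays on its carbon, the aryl group stays on its nitrogen, and the fluorine takes no part in any bond change.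

Two conventions hold from here on. Unless something else is named, an energy here is an electronic energy at B3LYP-D3(BJ)/def2-SVP in the gas phase and a barrier is counted from the complex of the two partners. Bond orders are Wiberg bond orders in the IAO basis.

The atoms to look at are N2 and C5 on one side, N8 and C9 on the other. Along the path, once 27% of the stretch of the path in which the bonds change lies behind, the electronic energy at B3LYP-D3(BJ)/def2-SVP in the gas phase has come to 13.4 kcal/mol above the complex of the two partners; N2-C5 measures 2.22 Å (bond order 0.20), N8-C9 measures 2.40 Å (0.14).

Where does the transition state lie? The transition state is reached at 46% of the stretch of the path in which the bonds change.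

How high is the path at that point? The calculation gives a barrier of 16.7 kcal/mol at B3LYP-D3(BJ)/def2-SVP in the gas phase, in electronic energy, above the complex of the two partners. Beside it stands a barrier of 19.6 kcal/mol at ωB97M-V/def2-TZVP//B3LYP-D3(BJ)/def2-SVP in the gas phase, in electronic energy, above the complex of the two partners.

How far have the bond changes come there? Judged by how far the bond changes have come at the transition state, 37% on average (under 40% early, over 60% late), the transition state is early; the per cent of the stretch says where it lies on the way, which is another measure. The path runs in one stage.

And where do N2-C5 and N8-C9 stand at the next point of the path? Once 49% of the stretch of the path in which the bonds change lies behind, the electronic energy at B3LYP-D3(BJ)/def2-SVP in the gas phase has come to 16.6 kcal/mol above the complex of the two partners; N2-C5 measures 1.97 Å (bond order 0.47), N8-C9 measures 2.16 Å (0.37).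

At 49% of that stretch the path is not yet at its end: the energy there lies 36.6 kcal/mol above the minimum at the product end of the path. The whole step comes out with a reaction energy of -20.0 kcal/mol at B3LYP-D3(BJ)/def2-SVP in the gas phase, in electronic energy, between the minima at the two ends of the path.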